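What the forecaster could see was the drawn reaction, the bonds that change, the level, the medium and what was asked, and what it could not see was any number of the calculation. The reaction as drawn is `c1ccc(-[c:4]2[n:9][cH:11][cH:1][n:5][n:2]2)cc1.C/[CH:3]=[CH:6]/C=O>>C[C@H:3]1[C@@H:1]2[CH:11]=[N:9][C@@:4](c3ccccc3)([N:2]=[N:5]2)[C@@H:6]1C=O`. The step drawn here, read from left to right, is a Diels-Alder reaction of an azine with an alkene. Partner A is `c1ccc(-[c:4]2[n:9][cH:11][cH:1][n:5][n:2]2)cc1`, which bears C1, N2, C4, N5, N9 and C11, and partner B is `C/[CH:3]=[CH:6]/C=O`, which bears C3 and C6.

Partner A has a six-membered ring holding three nitrogen atoms. In that ring C4 bears the phenyl group and lies between N2 and N9, while C1 lies between N5 and C11. In partner B, C6 bears the aldehyde group and C3 bears the methyl group. Two bonds form, C4-C6 and C1-C3, and they link C4 and C1 through a bridge of C6 and C3. C6-C3 drops to a single bond, and the product is drawn with N2-N5 and N9-C11 as double bonds.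

The forecaster pictured the ring of partner A as a four-atom unit spanning C4 and C1, with C3 and C6 as the two-atom unit. The forecaster reasoned that this ring is electron-poor and wants an electron-rich partner. It reasoned that the conjugated aldehyde group makes partner B electron-poor as well. The forecaster inferred a mismatch of the frontier orbitals and expected the barrier to pay for it. It also expected a cost in energy from the loss of the ring's aromaticity. The forecaster argued that the phenyl group on C4 and the aldehyde group on C6 should hold back C4-C6. It expected C1-C3 to be the further advanced bond, joining the unsubstituted ring carbon C1 to the methyl-bearing carbon C3. The forecaster also thought that the neighbouring nitrogen makes C1 electron-deficient. The forecaster guessed a length for each of the two bonds. The transition state should be neither very early nor very late, given the entropy cost and the electronic energy of the step. The forecaster judged it central.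

Three questions remain open: how high the climb from the complex is, how long the two new bonds are at the saddle point, and how far they have come there. For the energies that answer them, unless something else is named, an energy here is a free energy (low modes after Grimme, 1 atm) at ωB97M-V/def2-TZVP on geometries from B3LYP-D3(BJ)/def2-SVP in the gas phase, and a barrier is counted from the complex of the two partners. Partner A has the HOMO of partner A at -6.4 eV at B3LYP-D3(BJ)/def2-SVP and the LUMO of partner A at -2.1 eV at B3LYP-D3(BJ)/def2-SVP. Partner B has the HOMO of partner B at -6.9 eV at B3LYP-D3(BJ)/def2-SVP and the LUMO of partner B at -1.8 eV at B3LYP-D3(BJ)/def2-SVP. Across the pair, the gap from the HOMO of partner A to the LUMO of partner B at B3LYP-D3(BJ)/def2-SVP, 4.6 eV, and the gap from the HOMO of partner B to the LUMO of partner A at B3LYP-D3(BJ)/def2-SVP, 4.8 eV, are about the same.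

The calculation locates a saddle point with a single imaginary frequency of 503i cm-1, and the path has a single stage. This saddle point has the aldehyde's carbonyl group s-cis to the reacting C6-C3 double bond. Reaching it means distorting both partners, and the electronic distortion energy of partner A at B3LYP-D3(BJ)/def2-SVP in the gas phase, 23.8 kcal/mol, is larger than that of partner B, 16.1 kcal/mol. The barrier in free energy (low modes after Grimme, 1 atm) above the complex of the two partners in the gas phase, always with the saddle point and the minima on both sides as optimised at B3LYP-D3(BJ)/def2-SVP, comes to 28.2 kcal/mol at B3LYP-D3(BJ)/def2-SVP, 30.2 kcal/mol at B3LYP-D3(BJ)/def2-TZVP, 27.6 kcal/mol at M06-2X/6-311+G(d,p), 24.8 kcal/mol at PBE0-D3(BJ)/def2-TZVP and 29.3 kcal/mol at ωB97M-V/def2-TZVP. The blind forecast of 29.0 kcal/mol for the barrier in free energy (low modes after Grimme, 1 atm) above the complex of the two partners at ωB97M-V/def2-TZVP//B3LYP-D3(BJ)/def2-SVP in the gas phase came out 0.3 kcal/mol too low, which counts as a hit. The balance of the whole step is a reaction energy of -0.7 kcal/mol in free energy (low modes after Grimme, 1 atm) between the minima at the two ends of the path at ωB97M-V/def2-TZVP//B3LYP-D3(BJ)/def2-SVP in the gas phase.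

The geometry comes next. The optimised structure has C4-C6 at 2.32 Å at the transition state, on the way to C4-C6 at 1.58 Å at the product end of the path. The blind forecast of 2.45 Å for C4-C6 at the transition state came out 0.13 Å too long, which counts as a hit. The other new bond appears as C1-C3 at 1.94 Å, on the way to C1-C3 at 1.57 Å at the product end of the path. The blind forecast of 2.20 Å for C1-C3 at the transition state came out 0.26 Å too long.

How far the bonds have come is a matter of bond orders, and the bond orders are of Wiberg's kind, in the IAO basis and the charges are IAO charges, at B3LYP-D3(BJ)/def2-SVP. Inside the ring of partner A the saddle point has a bond order of 1.67 for N2-N5 at the transition state and a bond order of 1.64 for N9-C11, and partner B keeps a bond order of 1.34 for C6-C3. For the new bonds, the bond order of C4-C6 at the transition state, 0.30, is smaller than that of C1-C3, 0.51. C4-C6 has made 33% of its change in bond order at the transition state, and C1-C3 has made 55% of its change in bond order. C1-C3 is further along than C4-C6 at the transition state. In the motion across the saddle point, C4-C6 makes up 22% of the stretching of the two forming bonds in the imaginary mode, and C1-C3 makes up 78% of the stretching of the two forming bonds in the imaginary mode. The two forming bonds have made 44% of their change in bond order on average at the transition state, and the structure carries a synchronicity of 0.75 at the transition state. The blind forecast that the transition state would be central holds: this is a central transition state.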